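Which bonds have to be made and broken in `COc1ccccc1[CH2:2][CH2:1][S@@:7](C)=[O:4]>>COc1ccccc1[CH:2]=[CH2:1].C[S:7][OH:4]`, and what barrier does the step have in two kinds of calculation?

The step drawn here, read from left to right, is a sulfoxide syn elimination.

Start with the bonds. H2-O4 has to form, and two bonds have to break: H2-C2 and C1-S7. In the same step, C2-C1 rises to a double bond and S7-O4 drops to a single bond.

Now look at what sits at these atoms in the reactant. A chain of two carbons joins a benzene ring to sulfur. C2 is the chain carbon on the ring side, and it bears the aryl group, H2, a second hydrogen and C1. The aryl group is a six-membered ring with a methoxy group on the ring carbon next to the one that holds C2. C1 is a methylene carbon, bonded to C2 and S7. S7 carries three groups: C1, a methyl group and O4, which is drawn with a double bond to sulfur. S7 is also drawn as a stereocentre with a defined configuration. O4 bears nothing besides S7. The hydrogen and the oxygen that have to meet therefore start on different atoms: H2 on C2, and O4 on S7, with C1 linking C2 and S7.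

Two molecules come out. One has a new vinyl group on the ring, made of C2 and C1, and its methoxy group is untouched. The other is methanesulfenic acid, in which S7 bears the methyl group and O4, and O4 now bears the former H2.

Geometries from B3LYP-D3(BJ)/def2-SVP; on them electronic energies in the gas phase, barriers from the reactant at its lowest located minimum. +6.3 kcal/mol: by so much this step's barrier moves from B3LYP-D3(BJ)/def2-SVP, 25.2 kcal/mol, to B3LYP-D3(BJ)/def2-TZVP, 31.5 kcal/mol. Eight of ten of the 35 steps of its class computed alike show a move between +6.0 kcal/mol and +7.2 kcal/mol, with a median of +6.5 kcal/mol: this step lies inside that span. For a next step of this class computed alike: add the class's median to the barrier at B3LYP-D3(BJ)/def2-SVP and allow for 0.7 kcal/mol: in eight of ten or more of these steps the sum lay that near the barrier at B3LYP-D3(BJ)/def2-TZVP. This step's own sum, 31.7 kcal/mol, misses its barrier at B3LYP-D3(BJ)/def2-TZVP by 0.2 kcal/mol: within the allowance; taken as it is, the barrier at B3LYP-D3(BJ)/def2-SVP misses that at B3LYP-D3(BJ)/def2-TZVP by 6.3 kcal/mol; this step is one of the 35 steps counted.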